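`C[C:2]([CH3:7])=[CH:3][N-:4][N+:8]#[C:9]C1CCC1`

A: H7-C9 has to form and H7-C7 has to break in `C[C:2]([CH3:7])=[CH:3][N-:4][N+:8]#[C:9]C1CCC1>>C[C:2](=[CH2:7])/[CH:3]=[N:4]\[N:8]=[CH:9]\C1CCC1`. The step drawn here, read from left to right, is a [1,6] shift of hydrogen from a methyl group, cis to the dipole on the far carbon of the vinyl group, to the nitrile carbon of an N-vinyl nitrile imine, giving an azine. This shift is one of two rival steps of this nitrile imine, and this calculation does not show it to beat the other, ring closure to a 4H-pyrazole.

B: Walk me through the drawn atoms on the left side, starting from the hydrogen that moves.

A: H7 stands on C7, and C7 is one of the two methyl groups on C2. C2 is double-bonded to C3, which carries one hydrogen. C3 is joined to N4, N4 is joined to N8, and N8 is triple-bonded to C9. C9 carries the cyclobutyl group and has no hydrogen on the left side.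

B: The atoms from C7 to C9 make a chain of six: C7, C2, C3, N4, N8, C9. So H7 has to travel from one end of that chain to the other. Now the right side.

A: C9 carries the former H7 and the cyclobutyl group there. C7-C2 rises to a double bond, C3-N4 rises to a double bond, and C2-C3 drops to a single bond. N8-C9 is drawn triple on the left and double on the right. C2 keeps its other methyl group.

B: Two conventions are needed for the bonds and the path. Bond orders are Wiberg bond orders in the IAO basis and charges are IAO charges. Unless something else is named, barriers are counted from the minimum at the reactant end of the path and given in electronic energy, in the gas phase, at B3LYP-D3(BJ)/def2-SVP.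

A: The atoms to watch are H7, C7 and C9. 26% of the way along the stretch of the path in which the bonds change, the electronic energy at B3LYP-D3(BJ)/def2-SVP in the gas phase lies 14.0 kcal/mol above the minimum at the reactant end of the path; H7-C9 measures 1.79 Å (bond order 0.10), H7-C7 measures 1.12 Å (0.84).

B: Where does the transition state lie?

A: The transition state is reached at 55% of the stretch of the path in which the bonds change.

B: How high is that saddle point?

A: The calculation gives a barrier of 21.8 kcal/mol in electronic energy above the minimum at the reactant end of the path at B3LYP-D3(BJ)/def2-SVP in the gas phase, and next to it a barrier of 24.0 kcal/mol in electronic energy above the minimum at the reactant end of the path at ωB97M-V/def2-TZVP//B3LYP-D3(BJ)/def2-SVP in the gas phase.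

B: How far have the two forming and breaking bonds come at that saddle point?

A: The two forming and breaking bonds have made 48% of their change in bond order at the transition state, on average: by that measure (under 40% early, over 60% late) it is central; where it lies on the way, in per cent of the stretch, is another measure. Along the path the bonds change in one stage.

B: Now the stretch past the saddle point. Look at H7-C9 and H7-C7 once more.

A: 95% of the way along the stretch of the path in which the bonds change, the electronic energy at B3LYP-D3(BJ)/def2-SVP in the gas phase lies 6.9 kcal/mol above the minimum at the reactant end of the path; H7-C9 measures 1.10 Å (bond order 0.86), H7-C7 measures 1.99 Å (0.05). The path goes on beyond the point at 95% of that stretch: the energy there is still 27.7 kcal/mol above the minimum at the product end of the path. The calculation assigns the step a -20.8 kcal/mol reaction energy in electronic energy between the minima at the two ends of the path at B3LYP-D3(BJ)/def2-SVP in the gas phase.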